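In the reactant `CO[C@H:6]([CH:5]=[CH2:1])[O:7][C:3](N(C)C)=[CH2:8]` the carbon C6 carries a methoxy group, a hydrogen, the vinyl group made of C5 and C1, and the oxygen O7. That oxygen is bonded to C3, which bears a dimethylamino group and is doubly bonded to the methylene end C8.

Which bonds must change to reach `CO/[CH:6]=[CH:5]\[CH2:1][CH2:8][C:3](N(C)C)=[O:7]`? C8-C1 forms and O7-C6 breaks. C3-O7 rises to a double bond, and so does C6-C5. C8-C3 drops to a single bond, and so does C5-C1. The reacting atoms form a ring of six atoms at the transition state, and its shape is a boat.

How high should the climb be? The forecaster reasoned that the dimethylamino group on C3 pushes charge toward C8 and eases the new carbon-carbon bond while loosening the bond to O7. It reasoned that the methoxy group on C6 steadies the positive character growing there as that bond stretches. The barrier was expected to lie below that of an unsubstituted parent. The forecaster thought that a boat pays for eclipsing and for a repulsion across the ring, so it expected this shape to lie above a chair.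

Which way should the energy balance go? The forecaster argued that a weak acetal carbon-oxygen bond and an enamine-type double bond are traded for an amide carbonyl and an enol ether double bond, and it expected a release of energy with no penalty in the open-chain product.

A convention comes before any energy: energies are given in electronic energy at ωB97M-V/def2-TZVP//B3LYP-D3(BJ)/def2-SVP in the gas phase, unless something else is named, and a barrier is counted from the reactant at its lowest located minimum. For this saddle point the calculation finds a barrier in electronic energy above the reactant at its lowest located minimum at ωB97M-V/def2-TZVP//B3LYP-D3(BJ)/def2-SVP in the gas phase that comes to 24.7 kcal/mol. The blind forecast of 27.0 kcal/mol for the barrier in electronic energy above the reactant at its lowest located minimum at ωB97M-V/def2-TZVP//B3LYP-D3(BJ)/def2-SVP in the gas phase lies 2.3 kcal/mol over the calculated value.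

On the balance between the two sides, the computed result is a reaction energy in electronic energy between the separate, relaxed molecules of the two sides at ωB97M-V/def2-TZVP//B3LYP-D3(BJ)/def2-SVP in the gas phase that comes to -29.7 kcal/mol. The blind forecast of -22.0 kcal/mol for the reaction energy in electronic energy between the separate, relaxed molecules of the two sides at ωB97M-V/def2-TZVP//B3LYP-D3(BJ)/def2-SVP in the gas phase lies 7.7 kcal/mol over the calculated value.

What does the kind of energy do to the barrier? Going from electronic energy to electronic energy with zero-point energy at B3LYP-D3(BJ)/def2-SVP in the gas phase lowers the barrier, counted from the reactant at its lowest located minimum, by 1.1 kcal/mol. As for the thermal terms, going from electronic energy to enthalpy at B3LYP-D3(BJ)/def2-SVP in the gas phase lowers the barrier, counted from the reactant at its lowest located minimum, by 1.4 kcal/mol. With the harmonic free energy one obtains a barrier in free energy (harmonic, 1 atm) above the reactant at its lowest located minimum at ωB97M-V/def2-TZVP//B3LYP-D3(BJ)/def2-SVP in the gas phase that comes to 24.7 kcal/mol. The other treatment of the low modes yields a barrier in free energy (low modes after Grimme, 1 atm) above the reactant at its lowest located minimum at ωB97M-V/def2-TZVP//B3LYP-D3(BJ)/def2-SVP in the gas phase that comes to 24.2 kcal/mol.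

The standard state of a free energy for dissolved species is a fixed concentration of one mole per litre in place of a fixed gas pressure. For this step with one molecule on each side, going from electronic energy to free energy (low modes after Grimme, 1 M) at B3LYP-D3(BJ)/def2-SVP in the gas phase moves the barrier, counted from the reactant at its lowest located minimum, by 0.5 kcal/mol, which counts as about the same.

What do other levels make of the same geometries? Side by side, the barrier in electronic energy above the reactant at its lowest located minimum in the gas phase, always with the saddle point and the minima on both sides as optimised at B3LYP-D3(BJ)/def2-SVP, comes to 17.4 kcal/mol at B3LYP-D3(BJ)/def2-SVP, 19.6 kcal/mol at B3LYP/6-31G(d), 20.4 kcal/mol at PBE0-D3(BJ)/def2-SVP, 23.4 kcal/mol at ωB97X-D/6-311+G(d,p) and 24.7 kcal/mol at ωB97M-V/def2-TZVP. Against the geometry's own level, going from B3LYP-D3(BJ)/def2-SVP to B3LYP/6-31G(d)//B3LYP-D3(BJ)/def2-SVP, in electronic energy in the gas phase, raises the barrier, counted from the reactant at its lowest located minimum, by 2.2 kcal/mol. Next, going from B3LYP-D3(BJ)/def2-SVP to PBE0-D3(BJ)/def2-SVP//B3LYP-D3(BJ)/def2-SVP, in electronic energy in the gas phase, raises the barrier, counted from the reactant at its lowest located minimum, by 3.0 kcal/mol. Finally, going from B3LYP-D3(BJ)/def2-SVP to ωB97X-D/6-311+G(d,p)//B3LYP-D3(BJ)/def2-SVP, in electronic energy in the gas phase, raises the barrier, counted from the reactant at its lowest located minimum, by 6.0 kcal/mol.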